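Which bonds change in the step `C[N:6]1[C:5](=[O:1])[C:8](=O)[CH:7]=[C:9]1C1CCC1>>C/[N:6]=[C:9](\C1CCC1)[CH:7]=[C:8]=O.[C-:5]#[O+:1]`, where on its path does the transition state lie, and how high is it?

The reactant is a five-membered ring. Going round it, the ring atoms are N6, C5, C8, C7 and C9. N6 carries a methyl group and is bonded to C5 and C9. C5 carries the carbonyl oxygen O1, and its neighbour C8 carries a second carbonyl oxygen, so two carbonyl groups stand side by side in the ring. C7 carries the one ring hydrogen and is joined by a double bond to C9, and C9 carries the cyclobutyl group. C5 is the atom common to both of the bonds that break, and beyond them it carries only O1.

On the right of the arrow, C5 and O1 stand alone as carbon monoxide. The remaining atoms form an open chain that runs from the methyl group on N6 through C9 and C7 to C8, which keeps its oxygen. Two bonds must break to free C5: N6-C5 and C5-C8. The remaining changes lie in the bonds that stay. N6-C9 rises to a double bond, C8-C7 rises to a double bond, and C7-C9 drops to a single bond. C5-O1 goes from the double bond of the ring carbonyl to the triple bond drawn for carbon monoxide.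

As drawn, from left to right, this step is a loss of carbon monoxide from a pyrrole-2,3-dione to an imidoylketene.

Several things are open. How do the two breaking bonds stand to each other along the path? Where does the transition state lie? How high is it? In how many stages does the path run?

For the numbers that answer these questions, the level is B3LYP-D3(BJ)/def2-SVP in the gas phase and the energies are given in electronic energy, unless something else is named; a barrier is counted from the minimum at the reactant end of the path. Charges are IAO charges and bond orders are Wiberg bond orders in the IAO basis.

The atoms to watch on the climb are C5 and its two ring neighbours, N6 and C8. At 25% of the stretch of the path in which the bonds change the electronic energy at B3LYP-D3(BJ)/def2-SVP in the gas phase is 29.3 kcal/mol above the minimum at the reactant end of the path, with N6-C5 at 1.60 Å (bond order 0.86), C5-C8 at 1.97 Å (0.60).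

The next thing to look at is how the two breaking bonds stand to each other. N6-C5 is half changed at 40% of the stretch of the path in which the bonds change, and C5-C8 is half changed at 40% of that stretch.

Then comes the saddle point itself. The transition state comes at 59% of that stretch, and judged by how far the bond changes have come, the transition state is late.

The height of this saddle point is the next question. The path carries a barrier in electronic energy above the minimum at the reactant end of the path at B3LYP-D3(BJ)/def2-SVP in the gas phase that comes to 47.2 kcal/mol. Beside it stands a barrier in electronic energy above the minimum at the reactant end of the path at ωB97M-V/def2-TZVP//B3LYP-D3(BJ)/def2-SVP in the gas phase that comes to 45.6 kcal/mol. As for the number of stages, the path runs in one stage.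

Past the saddle point, C5 is the atom to look at once more, now with its distances to N6 and C8. At 76% of the stretch of the path in which the bonds change the electronic energy at B3LYP-D3(BJ)/def2-SVP in the gas phase is 46.1 kcal/mol above the minimum at the reactant end of the path, with N6-C5 at 2.26 Å (bond order 0.21), C5-C8 at 2.59 Å (0.08).

The point at 76% of that stretch is not the path's end: its energy stands 5.8 kcal/mol above the minimum at the product end of the path. The step has a reaction energy in electronic energy between the minima at the two ends of the path at B3LYP-D3(BJ)/def2-SVP in the gas phase that comes to 40.3 kcal/mol. B3LYP-D3(BJ)/def2-SVP puts this step's reaction energy too high: on the same geometries ωB97M-V/def2-TZVP gives +32.2 kcal/mol.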